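This case turns on which substituent stands on which reacting atom. In `C=C[C:6]#[N+:1][O-:2]` a linear chain runs from C6 through N1 to O2, with a formal positive charge on N1 and a formal negative charge on O2, and C6 carries a vinyl group. As drawn, C6 and N1 share a triple bond. In `CC/[CH:4]=[CH:3]/[N+](=O)[O-]` the double bond joins C3 to C4. C3 carries the nitro group and C4 carries the ethyl group, and each of these two carbons also bears one hydrogen.

Both ends of the chain add across the double bond, so a five-membered ring closes either way. The two ways differ in which end of the chain meets which alkene carbon. On the nitro-bearing carbon at carbon path, C6-C3 and O2-C4 form, giving `C=C[C:6]1=[N:1][O:2][C@@H:4](CC)[C@@H:3]1[N+](=O)[O-]`, with the nitro group on the ring carbon bonded to C6. On the nitro-bearing carbon at oxygen path, C6-C4 and O2-C3 form, giving `C=C[C:6]1=[N:1][O:2][C@@H:3]([N+](=O)[O-])[C@@H:4]1CC`, with the nitro group on the ring carbon bonded to O2. In both products C3-C4 drops to a single bond, C6-N1 drops to a double bond, and the vinyl group stays on C6. Each path passes through a transition state in which the reacting atoms form a ring of five atoms.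

By bond order is meant the Wiberg bond order in the IAO basis, by charge the IAO charge, at B3LYP-D3(BJ)/def2-SVP. Two questions stand open at the fork. How far has each new bond come at its transition state, and which pairing comes to the lower barrier?

Take the nitro-bearing carbon at carbon path. C6-C3 stands at 28% of its change in bond order at the transition state of the nitro-bearing carbon at carbon path, and O2-C4 stands at 30% of its change in bond order. Set against each other, at the transition state of the nitro-bearing carbon at carbon path, O2-C4 and C6-C3 are about equally far along. The other pairing has its own two new bonds to inspect. C6-C4 stands at 35% of its change in bond order at the transition state of the nitro-bearing carbon at oxygen path, and O2-C3 stands at 20% of its change in bond order. As for the place of the saddle point along each path, the transition state is early in both paths.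

Now the barriers. What follows is electronic energy at ωB97M-V/def2-TZVP on geometries from B3LYP-D3(BJ)/def2-SVP in the gas phase wherever nothing else is named, with each barrier counted from the separated molecules. For the two pairings, from the nitro-bearing carbon at oxygen path to the nitro-bearing carbon at carbon path the barrier in electronic energy above the separated molecules at ωB97M-V/def2-TZVP//B3LYP-D3(BJ)/def2-SVP in the gas phase goes down by 3.0 kcal/mol, from 14.2 kcal/mol to 11.2 kcal/mol. As to the fork itself, the nitro-bearing carbon at carbon path is favoured over the nitro-bearing carbon at oxygen path, of the paths computed.

What distinguishes the two transition states at the reacting atoms? Start at the oxygen end of the chain, where the charge on O2 at the transition state of the nitro-bearing carbon at oxygen path, -0.27 e, is more positive than that at the transition state of the nitro-bearing carbon at carbon path, -0.30 e. At the carbon end of the chain, the charge on C6 at the transition state of the nitro-bearing carbon at oxygen path, 0.05 e, and that at the transition state of the nitro-bearing carbon at carbon path, 0.06 e, are about the same. The alkene carbons come next. The calculation places -0.15 e on C3 at the transition state of the nitro-bearing carbon at carbon path and -0.05 e on C4. The same two atoms on the other path carry -0.09 e on C3 at the transition state of the nitro-bearing carbon at oxygen path and -0.12 e on C4.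

And the two ring products, set against the starting molecules? Here the reaction energy in electronic energy between the separate, relaxed molecules of the two sides at ωB97M-V/def2-TZVP//B3LYP-D3(BJ)/def2-SVP in the gas phase on the nitro-bearing carbon at carbon path, -49.3 kcal/mol, is higher than that on the nitro-bearing carbon at oxygen path, -50.4 kcal/mol. One further comparison remains, of the two barriers taken once more: the barrier in electronic energy above the separated molecules at B3LYP-D3(BJ)/def2-SVP in the gas phase on the nitro-bearing carbon at oxygen path, 9.5 kcal/mol, is higher than that on the nitro-bearing carbon at carbon path, 6.8 kcal/mol.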